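`Fc1ccc(/[CH:9]=[S+:5]/[O-:8])cc1.C[C:6]#[C:2]Br>>C[C:6]1=[C:2](Br)[C@H:9](c2ccc(F)cc2)[S:5][O:8]1`

`CC(C)/[CH:9]=[S+:5]/[O-:8].C[C:6]#[C:2]Br>>CC(C)[C@@H:9]1[S:5][O:8][C:6](C)=[C:2]1Br`

Read from left to right, both reactions drawn here are of one class: each is a 1,3-dipolar cycloaddition of a sulfine (a thiocarbonyl oxide) to an alkyne.

In the 4-fluorophenyl member and the isopropyl member alike, the alkyne partner is one and the same molecule, with bromine on C2 and a methyl group on C6. The sulfine core is also common to both: carbon C9 is doubly bonded to sulfur S5, which bears a formal positive charge and carries O8 with a formal negative charge. Two bonds form in each reaction: C9-C2 joins the sulfine carbon to the bromine-bearing alkyne carbon, and O8-C6 joins the sulfine oxygen to the methyl-bearing alkyne carbon. C9-S5 drops to a single bond. C2-C6 is a triple bond in the alkyne and a double bond in the product. No bond is drawn as broken. C9 also carries one hydrogen and one further group, and that group is the single change between the two reactions: a 4-fluorophenyl ring in the 4-fluorophenyl member, an isopropyl group in the isopropyl member. It stands directly on C9, an atom that takes up a new bond. Each product is a five-membered ring of C9, S5, O8, C6 and C2, which keeps the bromine, the methyl group and the varied group on their atoms.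

For either member a barrier is the height above the separated molecules; the energies in both media rest on the geometries optimised in the gas phase; no lower barrier is named where the two lie within 1.0 kcal/mol; the kind of energy and the level stay the same throughout: electronic energy, at B3LYP-D3(BJ)/def2-SVP. In the gas phase the calculation gives 8.2 kcal/mol for the 4-fluorophenyl member and 9.5 kcal/mol for the isopropyl member: the two lie 1.3 kcal/mol apart, and the 4-fluorophenyl member has the lower barrier. The barriers in a conductor-like polarizable continuum model of acetonitrile are 11.5 kcal/mol for the 4-fluorophenyl member and 13.0 kcal/mol for the isopropyl member; between the two lies a gap of 1.5 kcal/mol, the 4-fluorophenyl member being the lower. Set against the gas phase, the conductor-like model of acetonitrile moves the 4-fluorophenyl member's barrier by +3.3 kcal/mol and the isopropyl member's by +3.5 kcal/mol; the gap between the two, counted as the isopropyl member's barrier less the 4-fluorophenyl member's, changes from +1.3 kcal/mol to +1.5 kcal/mol, by 0.2 kcal/mol. Taking the counted pairs of the class together, 562 pairs of 457 reactions, the median size of a barrier's move is 3.0 kcal/mol, that of a gap's move 0.4 kcal/mol; 1.0 kcal/mol or less holds for eight of ten gaps; of the 276 pairs whose gap is called in the gas phase, the order is kept in the conductor-like model of acetonitrile by 221, turned round by 1 and too close to call for 54; the count holds this pair too. Should a further pair of this class come up, the gap in the conductor-like model of acetonitrile is estimated as the gap in the gas phase, plus or minus 1.0 kcal/mol in eight cases of ten; a single barrier is another matter: its median move, 3.0 kcal/mol, is at least twice the gap's, 0.4 kcal/mol; how true the continuum model is lies outside these numbers. With 0.2 kcal/mol, the move of this pair's gap lies within the 1.0 kcal/mol that eight of ten keep; the order of the two holds, with the 4-fluorophenyl member the lower in the gas phase as in the conductor-like model of acetonitrile.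

How often such an estimate holds was counted on some computed cases of the class; for further cases it may hold less often.

Oxidised sulfur needs a larger basis than def2-SVP. Outside that comparison, on the same geometries, the more reliable ωB97M-V/def2-TZVP gives gas-phase barriers of 17.6 kcal/mol for the 4-fluorophenyl member and 20.1 kcal/mol for the isopropyl member.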